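Student: How does the ring close when `[O-][N+]#CCl` meets `CN(C)/C=C/C=O`, and where along the way does the energy peak?

Start with the bonds, named by the labels in `Cl[C:5]#[N+:7][O-:1].CN(C)/[CH:3]=[CH:9]/C=O>>CN(C)[C@@H:3]1[O:1][N:7]=[C:5](Cl)[C@H:9]1C=O`. Two new bonds are needed: C5-C9 forms, and O1-C3 forms. Nothing is cut outright. Read the first partner, `Cl[C:5]#[N+:7][O-:1]`, from left to right: a chlorine sits on C5, C5 is drawn with a triple bond to N7, and N7 carries the formal positive charge while O1 carries the negative one. In the other partner, `CN(C)/[CH:3]=[CH:9]/C=O`, C3 bears the dimethylamino group and C9 bears the aldehyde group, and a double bond joins these two carbons. In the product, `CN(C)[C@@H:3]1[O:1][N:7]=[C:5](Cl)[C@H:9]1C=O`, C5-N7 drops to a double bond and C9-C3 drops to a single bond. The product ring as drawn holds five atoms: O1, N7, C5, C9 and C3. The chlorine, the amino group and the aldehyde group all stay where they were.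

At the transition state the reacting atoms form a ring of five atoms, and the calculation describes the aldehyde's carbonyl group as s-trans to the reacting C9-C3 double bond.

That leaves several things open. How high is the climb? Where on the path does the transition state lie? Do the two new bonds change together or one after the other? And where do the atoms stand at the two ends of the stretch in which the bonds change?

Two conventions are needed now. For the energies, the level is B3LYP-D3(BJ)/def2-SVP in the gas phase and the energies are given in electronic energy, unless something else is named; a barrier is counted from the complex of the two partners. For the bonds, bond orders are Wiberg bond orders in the IAO basis.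

Begin at the reactant end and look at the two gaps that have to close, the one between the carbons and the one between oxygen and carbon. In the calculation, at 3% of the stretch of the path in which the bonds change the electronic energy at B3LYP-D3(BJ)/def2-SVP in the gas phase is 7.0 kcal/mol above the complex of the two partners, with C5-C9 at 2.52 Å (bond order 0.07), O1-C3 at 2.76 Å (0.04).

Next comes the top of the path. The computed path has a 9.9 kcal/mol barrier in electronic energy above the complex of the two partners at B3LYP-D3(BJ)/def2-SVP in the gas phase. A second energy evaluation on the same geometries yields a 12.9 kcal/mol barrier in electronic energy above the complex of the two partners at ωB97M-V/def2-TZVP//B3LYP-D3(BJ)/def2-SVP in the gas phase. As for its place, the transition state lies at 22% of the stretch of the path in which the bonds change.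

Now the question of sequence. Each new bond can be followed by how its bond order changes from one end of the stretch to the other. Along the path C5-C9 changes before O1-C3. The markers behind that statement are these: C5-C9 reaches half of its change at 36% of the stretch of the path in which the bonds change, and O1-C3 reaches half of its change at 68% of that stretch.

What remains is the product end. Look again at the same two contacts, now ring bonds, and at the energy beside them. According to the optimised path, at 100% of the stretch of the path in which the bonds change the electronic energy at B3LYP-D3(BJ)/def2-SVP in the gas phase is 26.6 kcal/mol below the complex of the two partners, with C5-C9 at 1.52 Å (bond order 0.95), O1-C3 at 1.59 Å (0.76).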